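`Clc1cccc(C[S@@H+:7][SiH2-:2])c1`

A meta-chlorobenzyl group sits on the sulfur S7, with a single methylene carbon between S7 and the ring, and the silicon Si2 is bonded directly to S7: `Clc1cccc(C[S@@H+:7][SiH2-:2])c1>>Clc1cccc(C[S:7][SiH3:2])c1`. The step drawn here, read from left to right, is a shift of a hydrogen from sulfur to silicon in the Lewis adduct of a silylene with a single thiol molecule, the second half of the insertion into the S-H bond, computed in the gas phase. The left-hand species, `[SiH2-:2][SH+:7]Cc1cccc(Cl)c1`, is one molecule that carries two formal charges of opposite sign: the positive charge stands on S7 and the negative charge on Si2. In this species S7 has three bonds, to the methylene carbon, to Si2 and to H7, and the drawing marks it as a stereocentre. Si2 has three bonds here, to S7 and to two hydrogens. The right-hand species, `[SiH3:2][S:7]Cc1cccc(Cl)c1`, is a neutral sulfide and an isomer of the left-hand one, and it bears a silyl group on S7. No atom in it carries a formal charge. One bond is new on the product side, Si2-H7, and one bond is gone, S7-H7. S7 now has two bonds and carries no stereo mark. Si2 now has four bonds, to S7, to the former H7 and to the two other hydrogens. Energies, geometries and harmonic frequencies alike come from B3LYP-D3(BJ)/def2-SVP, gas phase; throughout this class one molecule becomes another; for both reaction energies the reactant side's energy is taken off the product side's: a difference between the reactant and the product, each at its lowest located minimum. The correction of this step is +0.8 kcal/mol: its reaction energy is -44.2 kcal/mol in electronic energy and -43.4 kcal/mol with zero-point energy. With the count of molecules unchanged no vibration is won from free motion or lost to it; each vibration holds zero-point energy even at absolute zero, and the correction comes from how stiff the vibrations are on either side. Over all 17,607 computed steps in which one molecule becomes another, whatever their class, none larger than 26 non-hydrogen atoms, the corrections have their median at 0.0 kcal/mol; -0.9 kcal/mol to +1.9 kcal/mol holds four in five; for a step whose class is not counted, that gives the rule by the count of molecules: the electronic reaction energy as it stands, margin 1.9 kcal/mol. Narrowed to this class (141 counted steps) the median correction is +0.8 kcal/mol and four in five fall between +0.7 kcal/mol and +1.0 kcal/mol; the step told here stands inside that range. The class's rule gives a further step's reaction energy with zero-point energy as its electronic reaction energy plus 0.8 kcal/mol, and its margin is 0.2 kcal/mol (how far that range reaches from its median: at least four in five of the counted steps stay within that margin); it is the correction's spread that the margin measures: how accurate the reaction energy is at this level is another matter. Here the rule by the count of molecules leaves -44.2 kcal/mol as it stands, and the calculation gives -43.4 kcal/mol: a gap of 0.8 kcal/mol, inside that rule's margin of 1.9 kcal/mol. With the class's median, -44.2 kcal/mol plus 0.8 kcal/mol, the estimate for this step, -43.4 kcal/mol, meets the computed value to the tenth; of the two the class's rule lands nearer.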